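Every bond, every ring and every group stays in place on both sides of this step, and one drawing serves for both ends: `C1(c2ccc3cc(C([NH:7][C@@H:6]4[CH2:4][CH2:1][C@H:2]([CH2:8][CH2:3]4)[C:5](O)(C)C)=O)cnc3n2)CCC1`. Reading the labels, we follow the cyclohexane ring through C2-C8-C3-C6-C4-C1, and the path returns from C1 to C2. C5 is the carbinol carbon on C2, with its hydroxyl and methyl groups, and N7 is the amide nitrogen on C6. The step is a cyclohexane ring passing out of its chair. We trace the amide carbonyl out to a fused aromatic ring system with a cyclobutyl group at its far edge, and we leave all of that outside the moving part. A neural network potential named OrbMol v2 yielded both energies and geometries. C5 on C2 is axial and N7 on C6 is axial in the starting chair. The path starts from this chair, which need not be the lower one. From the chair the ring goes over to a boat-like form.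

The forecaster, with only the drawing and the motion in hand, saw the carbinol and amide groups axial at opposite ends of the ring, trans to one another, and judged this the poor chair of the pair. The tertiary carbinol carbon seemed almost as demanding as a tert-butyl group, its methyls pressing on axial hydrogens on the C1-C4 side and the C3-C8 side, and the axial amide nitrogen was taken to add a smaller share of strain. Reaching a twist-boat was reckoned a real cost for any cyclohexane, but here the twist was thought to swing both groups toward pseudo-equatorial positions and repay almost all of it, leaving the end point level with the start or a little below. The aromatic and cyclobutyl groups were set aside as spectators, and a hydrogen bond between hydroxyl and amide looked badly placed in this trans arrangement. The barrier was pictured as a half-chair passage, and the forecaster trimmed the ordinary cyclohexane figure, reasoning that the bulky group already tilted outward there and shed part of its strain.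

Now we put the calculation on the board beside that forecast. Gas-phase electronic energy is meant, counted from the first minimum, unless said otherwise. We climb from the chair over a 10.1 kcal/mol barrier in electronic energy. The path began from a single initial conformer. The guess for the barrier in electronic energy, 7.5 kcal/mol, turned out 2.6 kcal/mol too low. Next to it we write 10.0 kcal/mol as the free energy of activation at 298 K (Grimme's treatment of low modes), and then 6.3 kcal/mol in electronic energy for the reverse step. At the saddle point the total pucker of the ring comes to 0.55 Å; it is 0.55 Å in the chair and 0.75 Å in the boat-like form. Counted from the start, the final form is 3.8 kcal/mol higher in electronic energy. In free energy at 298 K, end minus start is 3.6 kcal/mol. The guess for end minus start in electronic energy, -1.0 kcal/mol, ended up 4.8 kcal/mol too low. That completes our board for this ring. The step ends before the inverted chair, which was not computed. We add one last note on where these energies come from. The potential aims to copy ωB97M-V/def2-TZVPD.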